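A blind forecast of this step started from the drawn structures, the bonds that change, the level and the medium, and from nothing of the calculation: no energy, no length and no bond order. The structures in view were these: `CCCC[S:2]C.C=C[CH2:3][Br:5]>>C=C[CH2:3][S@+:2](C)CCCC.[Br-:5]`. The step drawn here, read from left to right, is a bimolecular alkylation of a sulfide by an alkyl halide to a sulfonium salt. Partner A is `CCCC[S:2]C`, which bears S2, and partner B is `C=C[CH2:3][Br:5]`, which bears C3 and Br5.

In partner A, S2 carries a butyl group and a methyl group. In partner B, C3 is a methylene carbon that stands between the vinyl group and Br5. The drawing says that S2-C3 forms and C3-Br5 breaks. S2 ends with three carbon neighbours and a formal positive charge, and Br5 ends as a bromide anion. Both partners are neutral as drawn, whereas the product side holds a cation and an anion.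

The forecaster reasoned that the vinyl group next to C3 should lower the barrier through conjugation at that carbon. It judged bromide a good leaving group. It thought sulfur soft and polarizable and expected a good match with the allylic carbon. The forecaster argued that the lack of an anionic charge on sulfur would keep a real barrier in place. It expected the polar medium to help the transition state, since charge separates along the path. From the balance of these effects it expected one definite value for the barrier above the complex of the two partners. The forecaster reasoned from the resting lengths of the two single bonds. It expected one definite length at the transition state for each of the two bonds. It judged bond formation and cleavage fairly synchronous and expected a central transition state.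

Geometry comes first in the calculation. The optimised structure has an angle S2-C3-Br5 of 161° at the transition state. For the bond to bromine, the path opens with C3-Br5 at 2.02 Å at the reactant end of the path, and next comes C3-Br5 at 2.59 Å at the transition state. The forecast of 2.45 Å for C3-Br5 was 0.14 Å too short, which counts as a hit.

The bond to sulfur is the second length to examine. The product end of the path has S2-C3 at 1.85 Å at the product end of the path, and the path passes through S2-C3 at 2.66 Å at the transition state. The forecast of 2.35 Å for S2-C3 was 0.31 Å too short.

How far have the two bonds come at that point? By bond order is meant the Wiberg bond order in the IAO basis, by charge the IAO charge, at B3LYP-D3(BJ)/ma-def2-SVP (with p functions on hydrogen). The computed values are a bond order of 0.28 for S2-C3 at the transition state and a bond order of 0.39 for C3-Br5. S2-C3 has covered 29% of the way to its product bond order, and C3-Br5 has covered 58% of the way to its product bond order. By this measure, bond formation and cleavage are less synchronous than the forecaster expected. The two forming and breaking bonds have made 44% of their change in bond order on average. The blind forecast that the transition state would be central holds: the transition state is central. Along the path the bonds change in one stage, and at the transition state, C3-Br5 is further along than S2-C3.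

Charges on the reacting atoms are the next question. The sequence for sulfur runs from S2 with a charge of 0.02 e at the reactant end of the path to S2 with a charge of 0.22 e at the transition state. The sequence for bromine runs from Br5 with a charge of -0.16 e at the reactant end of the path to Br5 with a charge of -0.65 e at the transition state. Counted by molecule, partner A has given up 0.27 e of charge at the transition state, and partner B has taken up 0.27 e of charge at the transition state.

The frontier orbitals of the two separate partners offer a pair of gaps to compare. The gap from the HOMO of partner B to the LUMO of partner A at B3LYP-D3(BJ)/ma-def2-SVP (with p functions on hydrogen), 7.7 eV, is larger than the gap from the HOMO of partner A to the LUMO of partner B at B3LYP-D3(BJ)/ma-def2-SVP (with p functions on hydrogen), 4.8 eV.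

What remains is the energy of the step. The level is M06-2X/def2-TZVP//B3LYP-D3(BJ)/ma-def2-SVP (with p functions on hydrogen) in a conductor-like polarizable continuum model of acetonitrile and the energies are given in electronic energy with zero-point energy, unless something else is named; a barrier is counted from the complex of the two partners; the geometries were optimised in that medium too. Between the two ends of the path, the calculation places a -10.8 kcal/mol reaction energy in electronic energy with zero-point energy between the minima at the two ends of the path at M06-2X/def2-TZVP//B3LYP-D3(BJ)/ma-def2-SVP (with p functions on hydrogen) in a conductor-like polarizable continuum model of acetonitrile.

A division of the climb by partner is available on a separate scale. There, the 0.2 kcal/mol of electronic energy to distort partner A, the 14.7 kcal/mol of electronic energy to distort partner B and the electronic interaction energy of -9.7 kcal/mol between them add up to the barrier of 5.2 kcal/mol in electronic energy above the separated molecules at B3LYP-D3(BJ)/ma-def2-SVP (with p functions on hydrogen) in a conductor-like polarizable continuum model of acetonitrile.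

Counted from the complex, the climb comes out as a 16.0 kcal/mol barrier in electronic energy with zero-point energy above the complex of the two partners at M06-2X/def2-TZVP//B3LYP-D3(BJ)/ma-def2-SVP (with p functions on hydrogen) in a conductor-like polarizable continuum model of acetonitrile. The blind forecast of 20.0 kcal/mol for the barrier in electronic energy with zero-point energy above the complex of the two partners at M06-2X/def2-TZVP//B3LYP-D3(BJ)/ma-def2-SVP (with p functions on hydrogen) in a conductor-like polarizable continuum model of acetonitrile was 4.0 kcal/mol too high.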